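`Cl/[CH:5]=[CH:4]/[CH:2]=[CH2:7].CO/[CH:9]=[CH:1]/C=O`

Look with me at the bonds that have to change. C7-C9 forms and C5-C1 forms, and these two new bonds tie the diene `[CH2:7]=[CH:2]/[CH:4]=[CH:5]/Cl` to the alkene `CO/[CH:9]=[CH:1]/C=O`. In the same step C7-C2 drops to a single bond, C4-C5 drops to a single bond and C9-C1 drops to a single bond, while C2-C4 rises to a double bond. The product `CO[C@H]1CC=C[C@H](Cl)[C@@H]1C=O` is a ring of six carbon atoms. At the transition state the reacting atoms form a ring of six, endo, with the diene s-cis.

Now, you ask me for the barrier. How high is it? And in which kind of energy, and counted from where? You need a convention to begin with: what follows is electronic energy at ωB97M-V/def2-TZVP on geometries from B3LYP-D3(BJ)/def2-SVP in the gas phase wherever nothing else is named, with each barrier counted from the separated molecules.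

With that settled, the saddle point has a barrier in electronic energy above the separated molecules at ωB97M-V/def2-TZVP//B3LYP-D3(BJ)/def2-SVP in the gas phase that comes to 23.8 kcal/mol.

What comes next on the ladder of energies? The vibrations at rest, and here going from electronic energy to electronic energy with zero-point energy at B3LYP-D3(BJ)/def2-SVP in the gas phase raises the barrier, counted from the separated molecules, by 1.7 kcal/mol. For the thermal step, going from electronic energy to enthalpy at B3LYP-D3(BJ)/def2-SVP in the gas phase moves the barrier, counted from the separated molecules, by 0.7 kcal/mol, which counts as about the same.

Then comes the quantity that rates depend on. The free energy of activation is the free energy of the transition state minus that of the chosen starting point, at a stated temperature and standard state. For this cycloaddition the calculation finds a barrier in free energy (harmonic, 1 atm) above the separated molecules at ωB97M-V/def2-TZVP//B3LYP-D3(BJ)/def2-SVP in the gas phase that comes to 38.9 kcal/mol. How are the soft vibrations handled? Change their treatment and you get a barrier in free energy (low modes after Grimme, 1 atm) above the separated molecules at ωB97M-V/def2-TZVP//B3LYP-D3(BJ)/def2-SVP in the gas phase that comes to 39.5 kcal/mol. Which standard state did you pick? Keep the harmonic treatment, change the standard state, and you read a barrier in free energy (harmonic, 1 M) above the separated molecules at ωB97M-V/def2-TZVP//B3LYP-D3(BJ)/def2-SVP in the gas phase that comes to 37.0 kcal/mol.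

Now turn to the place where the count begins. Is there a second starting point that you may choose? There is, and for it the same saddle point shows a barrier in electronic energy above the complex of the two partners at ωB97M-V/def2-TZVP//B3LYP-D3(BJ)/def2-SVP in the gas phase that comes to 24.0 kcal/mol. In free energy it shows a barrier in free energy (harmonic, 1 atm) above the complex of the two partners at ωB97M-V/def2-TZVP//B3LYP-D3(BJ)/def2-SVP in the gas phase that comes to 28.7 kcal/mol.

How far apart do the two zeros lie at the level of the geometries? There, counted from the complex of the two partners the barrier in electronic energy at B3LYP-D3(BJ)/def2-SVP in the gas phase is 2.4 kcal/mol higher than counted from the separated molecules. The depth of the complex is no sharp number here: in a double-zeta basis close partners borrow each other's basis functions, and that lowers both the complex and the transition state by a few kcal/mol against the separated molecules.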